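In `O=C(c1ccc(Cl)c(Cl)c1)/[CH:6]=[CH:5]/c1sccc1.[cH:9]1[cH:1][cH:4]o[cH:2]1>>c1cc(sc1)[C@@H:5]1[C@@H:4]2[CH:1]=[CH:9][C@@H:2](O2)[C@H:6]1C(=O)c1cc(Cl)c(Cl)cc1`, which of the two new carbon-carbon bonds is the shorter one at the saddle point? The drawing shows a Diels-Alder reaction. Before any number, the drawing has to be read with care. In the substrate, C6 and C5 are the two alkene carbons: C6 carries the carbonyl group with its dichlorophenyl ring, and C5 carries the thiophene ring. In the furan, C4 and C2 are the two carbons bonded to the ring oxygen, and C1 and C9 lie between them. Two bonds form, C5-C4 and C6-C2, and in the product the oxygen bridges C4 and C2. C6-C5 drops to a single bond. C1-C9 gains double-bond character, while C4-C1 and C9-C2 drop to single bonds.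

C6 and C5 bear different groups. What has to be known, then, is whether the two new bonds differ at the transition state, and by how much. C5-C4 at the transition state, 2.01 Å, is shorter than C6-C2, 2.21 Å. Set beside these lengths are C5-C4 at 1.56 Å at the path's product end and C6-C2 at 1.57 Å at the end of the path. A distance is one measure; what do the bond orders say? GFN2-xTB supplied the Wiberg bond orders and the charges. The two new bonds appear as C5-C4 with a bond order of 0.42 at the saddle point and C6-C2 with a bond order of 0.30. What of the alkene bond and the bonds of the furan ring? The alkene bond appears as C6-C5 with a bond order of 1.36. In the furan ring, the calculation returns C4-C1 with a bond order of 1.27, C1-C9 with a bond order of 1.56 and C9-C2 with a bond order of 1.31. Which partner supplies the electrons for the new bonds? The furan has given up electron density at the saddle point, and the substrate has taken up electron density at the saddle point.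

Only now is the energy worth asking about: what is the barrier? The measure is gas-phase electronic energy, from the separated molecules. The origin of both energies and geometries is OrbMol v2, which is a neural network potential. The potential was fitted to ωB97M-V in def2-TZVPD. Energies and geometries both carry a correction from a small network taught on related steps at the potential's target DFT level. The calculation gives this step a barrier of 19.6 kcal/mol. And where does the step finish? The computed balance of the two sides is a -9.0 kcal/mol reaction energy between the isolated, relaxed molecules of the two sides. One starting conformer underlies the barrier. The carbonyl group on the alkene lies away from the diene (exo), and the other approach is not told here.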